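`C[C:9](C)=[CH:3]N.[H]/N=[C:2](\C)[NH2:1]`

In the enamine, the alkene carbon C9 carries two methyl groups and its partner C3 carries one hydrogen and an amino group, while in the amidine C2 carries a methyl group, an imino group and the amino nitrogen N1, which has two hydrogens: `C[C:9](C)=[CH:3]N.[H]/N=[C:2](\C)[NH2:1]>>[H]/N=[C:2](\C)[C@@H:3](N)[C:9](C)(C)[NH2:1]`. A carbon-carbon bond forms, a carbon-nitrogen bond forms, a carbon-nitrogen bond breaks and a carbon-carbon double bond becomes a single bond: this step and the other members of its class, steps that start from two molecules, taken from a public data set and computed anew, share this pattern of bonds. The sorting looks at the changing bonds and at which of them share an atom, at nothing beyond in the molecules; the members hold up to 10 non-hydrogen atoms. The enamine brings its carbon-carbon double bond, C9-C3, to the step, and the amidine brings the single bond C2-N1, which links the carbon of the imino group to its amino nitrogen. C2-N1 breaks, and each end of the double bond takes up one of its two atoms. The amino-bearing end, C3, gains C2 as the new bond C2-C3 forms. The end with the two methyl groups, C9, gains N1 as the new bond N1-C9 forms. C9-C3 drops to a single bond in the same step. At the saddle point the reacting atoms C2, C3, C9 and N1 form a ring of four atoms. The product is a single open-chain molecule, an imine with amino groups on two neighbouring carbons: C2 now bears C3 in place of N1, C3 bears C2 and is a stereocentre, and C9 bears N1. Barriers from the separated molecules, in electronic energy, in the gas phase, on geometries optimised at B3LYP-D3(BJ)/def2-SVP. This step's barrier reads 59.0 kcal/mol at M06-2X/def2-TZVP and 57.0 kcal/mol at ωB97M-V/def2-TZVP, a move by -2.0 kcal/mol. Its class, 217 steps computed alike, has a median of -0.9 kcal/mol for that change, with eight of ten from -2.0 kcal/mol to +0.2 kcal/mol: this step lies at the lower edge of that span. The class's median move, -0.9 kcal/mol, is smaller than the allowance, so it is the allowance that counts; take the barrier at M06-2X/def2-TZVP of a next step computed alike and add the median of its class; the barrier at ωB97M-V/def2-TZVP should lie within 1.1 kcal/mol of that: eight of ten or more of the counted steps lay inside. If nothing is added, this step's barrier at M06-2X/def2-TZVP is 2.0 kcal/mol off the one at ωB97M-V/def2-TZVP; with the median added the sum reads 58.1 kcal/mol and misses by 1.1 kcal/mol: within the allowance. This step is one of the 217 steps counted.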